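`c1ccc(O[C:11](=[CH:9]/[CH:1]=[CH2:5])/[CH:10]=[CH:8]\[CH3:2])cc1`

A: H2-C5 forms and H2-C2 breaks: one hydrogen moves from the methyl end, C2, to the methylene end, C5. Along the chain C2, C8, C10, C11, C9, C1, C5 the double bonds shift. C2-C8, C10-C11 and C9-C1 rise to a double bond, while C8-C10, C11-C9 and C1-C5 drop to a single bond.

B: And what separates the two reactions?

A: The group on C11 and nothing else: phenoxy in `C=C/C=C(\C=C/C)Oc1ccccc1`, ethyl in `C=C/C=C(\C=C/C)CC`. C11 stands in the middle of the chain, three bonds from C2 and three from C5. It takes part in the shift of the double bonds through C10-C11 and C11-C9, and it stays out of the exchange of H2.

B: Then what is open? How high is the barrier in each member, how far has each bond to H2 come at the transition state, and where does the step end?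

A: Energies first. What follows is electronic energy at ωB97M-V/def2-TZVP on geometries from B3LYP-D3(BJ)/def2-SVP in the gas phase wherever nothing else is named, with each barrier counted from the reactant at its lowest located minimum. In the calculation, going from the ethyl member to the phenoxy member lowers the barrier in electronic energy above the reactant at its lowest located minimum at ωB97M-V/def2-TZVP//B3LYP-D3(BJ)/def2-SVP in the gas phase by 2.6 kcal/mol, from 28.5 kcal/mol to 25.9 kcal/mol.

B: Now the transition states. The group stands at the centre of the chain, and H2 sits between its two ends. Which has come further in each member, H2-C5 or H2-C2?

A: By bond order is meant the Wiberg bond order in the IAO basis, by charge the IAO charge, at B3LYP-D3(BJ)/def2-SVP. The computed structures give this answer for the phenoxy member: H2-C2 and H2-C5 are about equally far along at the transition state of the phenoxy member. For the ethyl member, H2-C2 and H2-C5 are about equally far along at the transition state of the ethyl member. As for the place on the path, the transition state is central in both members.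

B: What about the charges on the reacting atoms, and how evenly the bonds change?

A: Here the calculation finds that the two members are about the same in the mean share of their change in bond order that the two forming and breaking bonds have made, the charge on H2, the charge on C2, the charge on C5 and the synchronicity, all at the transition state.

B: And the end of the step?

A: For the two sides of the step, the reaction energy in electronic energy between the separate, relaxed molecules of the two sides at ωB97M-V/def2-TZVP//B3LYP-D3(BJ)/def2-SVP in the gas phase for the ethyl member, 0.0 kcal/mol, and that for the phenoxy member, 0.0 kcal/mol, are about the same.

B: How do the barriers look at the level used for the geometries?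

A: Computed there, the barrier in electronic energy above the reactant at its lowest located minimum at B3LYP-D3(BJ)/def2-SVP in the gas phase for the ethyl member, 20.9 kcal/mol, and that for the phenoxy member, 20.4 kcal/mol, are about the same.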